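`Fc1ccc([N:3]=[N+:4]=[N-:2])cc1.COC[CH:5]=[CH2:9]`

N3-C9 and N2-C5 are the two bonds to be made in `Fc1ccc([N:3]=[N+:4]=[N-:2])cc1.COC[CH:5]=[CH2:9]>>COC[C@H:5]1[N:2]=[N:4][N:3](c2ccc(F)cc2)[CH2:9]1`.

The step drawn here, read from left to right, is a 1,3-dipolar cycloaddition of an azide to an alkene.

What are the two molecules on the left? One is the aryl azide `[N-:2]=[N+:4]=[N:3]c1ccc(F)cc1`, a benzene ring with fluorine on one carbon and the azide chain on the carbon opposite it. The chain runs N3, N4, N2: N3 is attached to the ring, N4 bears a formal positive charge, and N2, at the free end, bears a formal negative charge. The other is the alkene `[CH2:9]=[CH:5]COC`, allyl methyl ether. Its double bond joins C5 to C9. C9 is a terminal methylene, and C5 has one hydrogen and the methoxymethyl group.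

What stands on the right? A single neutral molecule, `COC[C@@H:5]1[CH2:9][N:3](c2ccc(F)cc2)[N:4]=[N:2]1`, with a ring of five atoms: C5, N2, N4, N3 and C9, in that order. A double bond joins N2 to N4 in this ring, and the formal charges of the azide are gone. C5 is a stereocentre in the product, drawn as one enantiomer.

What is new, and what is gone? N3-C9 is a new bond between the aryl-bearing nitrogen and the methylene carbon. N2-C5 is a new bond between the end nitrogen and the carbon with the methoxymethyl group. No bond is gone outright. N3-N4 drops to a single bond, and C9-C5 drops to a single bond.

Each reaction energy is taken between the separate, relaxed molecules of the two sides; the comparison is of electronic energies in the gas phase; both levels are run on one set of geometries, from B3LYP-D3(BJ)/def2-SVP.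

This step's reaction energy is -23.9 kcal/mol at B3LYP/def2-SVP and -31.0 kcal/mol at B3LYP-D3(BJ)/def2-SVP, a shift of -7.1 kcal/mol.

For this class (636 counted steps), the median shift is -7.5 kcal/mol, with eight of ten between -9.2 kcal/mol and -6.0 kcal/mol; among those counted, this step lies inside that span.

With a further step of this class in hand, the estimate of the reaction energy at B3LYP-D3(BJ)/def2-SVP is the value at B3LYP/def2-SVP less 7.5 kcal/mol, with a margin of 1.7 kcal/mol, that span's farthest reach from its median; the margin is on the shift between the two levels alone, not on how accurate either level is.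

On this step: -23.9 kcal/mol less 7.5 kcal/mol gives -31.4 kcal/mol; the value computed at B3LYP-D3(BJ)/def2-SVP is -31.0 kcal/mol; 0.4 kcal/mol apart, inside the margin.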